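A: The forecaster had the structures in front of it, along with the bonds that change, the level, the medium and the question asked. Every number of the calculation stayed hidden from it. This is the step it was shown: `C[C:6]([O:2][C@H:7](c1ccc(Br)cc1)[CH:1]=[CH2:8])=[CH2:3]>>C[C:6](=[O:2])[CH2:3][CH2:8]/[CH:1]=[CH:7]\c1ccc(Br)cc1`.

B: What can be read off that drawing?

A: The step drawn here, read from left to right, is a Claisen-type [3,3]-sigmatropic rearrangement of an allyl vinyl or allyl aryl ether, sulfide or amine.

A: C6 carries a methyl group, a double bond to C3 and a single bond to O2. O2 links C6 to C7. C7 carries the bromophenyl ring and joins C1, and C1 has a double bond to C8. In the drawn change C3-C8 forms and O2-C7 breaks. C6-O2 rises to a double bond and C7-C1 rises to a double bond. C3-C6 drops to a single bond and C1-C8 drops to a single bond. The product is a ketone at C6, and its new alkene is drawn cis.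

B: What would the substituents do to the barrier?

A: The forecaster reasoned that the bromophenyl ring on C7 would delocalize the positive charge building up as the carbon-oxygen bond stretched. It reasoned that bond breaking would run ahead of bond formation and that the barrier would drop below that of the unsubstituted parent. The methyl group on C6 should add a further stabilisation of the forming carbonyl. The forecaster argued that the pseudo-axial aryl group needed for the cis product would cost a little. The forecaster concluded that the barrier should stay somewhat under that of the parent.

B: And what shape would the transition state have?

A: The forecaster pictured a loose and dissociative transition state with the breaking carbon-oxygen bond stretched and the forming carbon-carbon bond still long. It reasoned that benzylic stabilisation would let the oxygen leave ahead of the new bond. It concluded that the transition state should be central and neither clearly early nor clearly late.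

B: Now the calculation. How high is the climb?

A: Unless something else is named, barriers are counted from the reactant at its lowest located minimum and given in electronic energy, in the gas phase, at PBE0-D3(BJ)/def2-TZVP//B3LYP-D3(BJ)/def2-SVP. The calculation gives a 27.6 kcal/mol barrier at PBE0-D3(BJ)/def2-TZVP//B3LYP-D3(BJ)/def2-SVP in the gas phase, in electronic energy, above the reactant at its lowest located minimum. The blind forecast of 25.0 kcal/mol for the barrier in electronic energy above the reactant at its lowest located minimum at PBE0-D3(BJ)/def2-TZVP//B3LYP-D3(BJ)/def2-SVP in the gas phase lies 2.6 kcal/mol under the calculated value.

B: And the step as a whole?

A: From reactant to product it has a reaction energy of -22.7 kcal/mol at PBE0-D3(BJ)/def2-TZVP//B3LYP-D3(BJ)/def2-SVP in the gas phase, in electronic energy, between the reactant and the product, each at its lowest located minimum. The path has a single stage, and the structure at its top has a single imaginary frequency of 374i cm-1.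

B: What moves in that mode?

A: Both drawn bonds take part. Of the stretching of the two forming and breaking bonds in the imaginary mode, C3-C8 makes up 48%, and of the stretching of the two forming and breaking bonds in the imaginary mode, O2-C7 makes up 52%.

B: Take the new carbon-carbon bond. What distances does it pass through?

A: The path ends with a C3-C8 distance of 1.55 Å at the product end of the path, and the saddle point has a C3-C8 distance of 2.45 Å at the transition state. The forecast of 2.32 Å for C3-C8 is 0.13 Å shorter than the calculated value and counts as a hit.

B: And the carbon-oxygen bond?

A: The path starts from an O2-C7 distance of 1.44 Å at the reactant end of the path, and the saddle point has an O2-C7 distance of 1.94 Å at the transition state. The forecast of 2.02 Å for O2-C7 is 0.08 Å longer than the calculated value and counts as a hit.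

B: How far has each bond come in electronic terms?

A: The charges are IAO charges and the bond orders are of Wiberg's kind, in the IAO basis, at B3LYP-D3(BJ)/def2-SVP. The optimised saddle point has a bond order of 0.26 for C3-C8 at the transition state and a bond order of 0.42 for O2-C7. The neighbouring bonds of the ring stand at a bond order of 1.34 for C6-O2 and a bond order of 1.30 for C7-C1, then a bond order of 1.52 for C3-C6 and a bond order of 1.61 for C1-C8.

B: And as progress along the path?

A: C3-C8 has covered 27% of the way to its product bond order, and O2-C7 has covered 54% of the way to its product bond order. On average the two forming and breaking bonds stand at 41% of their change in bond order, with a synchronicity of 0.66 at the transition state. The blind forecast that the transition state would be central holds: the transition state is central.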